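On the board we have `CS[C@@H]1[C@@H](C)[C@@H:7]2[CH:5]=[N:3][C@H:9]1[N:2]=[N:1]2>>CS[C@@H]1[C@@H](C)[CH:7]=[CH:5][N:3]=[CH:9]1.[N:1]#[N:2]`, and the bonds that have to go are two, C7-N1 and N2-C9, with none to make. Let us read the left side slowly. C7 and C9 are the bridgeheads of `CS[C@H]1[C@H:9]2[N:3]=[CH:5][C@H:7]([N:1]=[N:2]2)[C@@H]1C`, and three bridges of two atoms each run between them: N1 and N2, then C5 and N3, then the carbon with the methyl group and the carbon with the methylthio group. The methyl carbon sits on C7, and the methylthio carbon sits on C9.

With C7-N1 and N2-C9 broken, N1 and N2 leave as `[N:1]#[N:2]`, and N1-N2 becomes its triple bond. What remains is the six-membered ring of `CS[C@H]1[CH:9]=[N:3][CH:5]=[CH:7][C@@H]1C`. In that ring C7-C5 rises to a double bond, C9-N3 rises to a double bond, and N3-C5 drops to a single bond. As drawn, from left to right, this step is a retro-Diels-Alder loss of dinitrogen from the bridged adduct of an azine and an alkene or allene.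

We can draw all of that, but we cannot draw its height. How high is the barrier to this saddle point? What is the reaction energy? And how far do these numbers differ from level to level?

The saddle point and the minima on both sides are optimised at B3LYP-D3(BJ)/def2-SVP, and every other level is a single point on those geometries. Unless something else is named, an energy here is an electronic energy at B3LYP-D3(BJ)/def2-SVP in the gas phase and a barrier is counted from the reactant at its lowest located minimum. We begin with the geometry's own level, where the calculation gives a barrier of 7.0 kcal/mol at B3LYP-D3(BJ)/def2-SVP in the gas phase, in electronic energy, above the reactant at its lowest located minimum. Then we take the other levels in the order of their names, one functional after another, one basis set after another. First in that order stands a barrier of 5.6 kcal/mol at B3LYP-D3(BJ)/def2-TZVP//B3LYP-D3(BJ)/def2-SVP in the gas phase, in electronic energy, above the reactant at its lowest located minimum. Next comes a barrier of 9.0 kcal/mol at M06-2X/6-311+G(d,p)//B3LYP-D3(BJ)/def2-SVP in the gas phase, in electronic energy, above the reactant at its lowest located minimum. Beside it we write a barrier of 8.8 kcal/mol at M06-2X/def2-TZVP//B3LYP-D3(BJ)/def2-SVP in the gas phase, in electronic energy, above the reactant at its lowest located minimum. Our row closes with a barrier of 10.2 kcal/mol at ωB97M-V/def2-TZVP//B3LYP-D3(BJ)/def2-SVP in the gas phase, in electronic energy, above the reactant at its lowest located minimum.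

Now the two sides of the reaction, in the same order. We start from a -32.1 kcal/mol reaction energy at B3LYP-D3(BJ)/def2-SVP in the gas phase, in electronic energy, between the separate, relaxed molecules of the two sides. Our second line carries a -38.2 kcal/mol reaction energy at B3LYP-D3(BJ)/def2-TZVP//B3LYP-D3(BJ)/def2-SVP in the gas phase, in electronic energy, between the separate, relaxed molecules of the two sides. The third line has a -35.9 kcal/mol reaction energy at M06-2X/6-311+G(d,p)//B3LYP-D3(BJ)/def2-SVP in the gas phase, in electronic energy, between the separate, relaxed molecules of the two sides. Under it we write a -37.5 kcal/mol reaction energy at M06-2X/def2-TZVP//B3LYP-D3(BJ)/def2-SVP in the gas phase, in electronic energy, between the separate, relaxed molecules of the two sides. The final line holds a -35.2 kcal/mol reaction energy at ωB97M-V/def2-TZVP//B3LYP-D3(BJ)/def2-SVP in the gas phase, in electronic energy, between the separate, relaxed molecules of the two sides.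

Let us return to the barrier and set each level against the geometry's own, keeping the order we have used. To begin, going from B3LYP-D3(BJ)/def2-SVP to B3LYP-D3(BJ)/def2-TZVP//B3LYP-D3(BJ)/def2-SVP, in electronic energy in the gas phase, lowers the barrier, counted from the reactant at its lowest located minimum, by 1.4 kcal/mol. On the next line of the board, going from B3LYP-D3(BJ)/def2-SVP to M06-2X/6-311+G(d,p)//B3LYP-D3(BJ)/def2-SVP, in electronic energy in the gas phase, raises the barrier, counted from the reactant at its lowest located minimum, by 2.0 kcal/mol. One line down, going from B3LYP-D3(BJ)/def2-SVP to M06-2X/def2-TZVP//B3LYP-D3(BJ)/def2-SVP, in electronic energy in the gas phase, raises the barrier, counted from the reactant at its lowest located minimum, by 1.8 kcal/mol. And at the end of our row, going from B3LYP-D3(BJ)/def2-SVP to ωB97M-V/def2-TZVP//B3LYP-D3(BJ)/def2-SVP, in electronic energy in the gas phase, raises the barrier, counted from the reactant at its lowest located minimum, by 3.2 kcal/mol.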